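Note to self, one change in a pair. The diene `[CH2:3]=[CH:1]/[CH:7]=[CH:8]/C` meets the chlorinated quinone `O=C1C=CC(=O)[C:5](Cl)=[CH:2]1`, and its partner in the comparison, `[CH2:3]=[CH:1]/[CH:7]=[CH:8]/F`, meets the same quinone. On the diene, C8 is the terminal carbon that carries the varied group: a methyl group in the methyl member, a fluorine in the fluoro member. So the change sits directly on a reacting atom. C8 bonds to C5, the ring carbon that bears the chlorine. At the other end of the diene, C3 is a plain methylene end, and it bonds to C2, the ring carbon that carries hydrogen. Two new bonds close the ring: C3-C2 forms and C8-C5 forms. C1-C7 rises to a double bond, and C3-C1, C7-C8 and C2-C5 drop to single bonds. The reacting atoms make a ring of six atoms, and both members take the exo path.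

The forecaster expected the group on the diene to settle the comparison through its electronic effect. A methyl group on C8 should feed electron density into the diene and strengthen its interaction with the empty orbital of the quinone. The forecaster reasoned that fluorine would withdraw on balance and leave C8 a weaker nucleophile toward C5. The forecaster judged that methyl meeting the chlorine at C5 would carry a limited penalty. The forecaster concluded that the methyl member would have the lower barrier, and it expected a definite gap between the two.

What follows is electronic energy at ωB97M-V/def2-TZVP on geometries from B3LYP-D3(BJ)/def2-SVP in the gas phase wherever nothing else is named, with each barrier counted from the separated molecules. On the order of the two members, the blind forecast that the methyl member would have the lower barrier holds: the barrier in electronic energy above the separated molecules at ωB97M-V/def2-TZVP//B3LYP-D3(BJ)/def2-SVP in the gas phase for the methyl member, 15.1 kcal/mol, is lower than that for the fluoro member, 17.5 kcal/mol. The blind forecast of 2.0 kcal/mol for the gap by which the methyl member would lie below the other, both barriers taken in electronic energy above the separated molecules at ωB97M-V/def2-TZVP//B3LYP-D3(BJ)/def2-SVP in the gas phase, came out 0.4 kcal/mol too small, which counts as a hit. Read from one member to the other, the barrier in electronic energy above the separated molecules at ωB97M-V/def2-TZVP//B3LYP-D3(BJ)/def2-SVP in the gas phase of the fluoro member lies 2.4 kcal/mol above that of the methyl member.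

Now the transition states, beginning with the new bond at the carbon that bears the varied group. In the optimised structures, C8-C5 at the transition state of the methyl member, 2.68 Å, is longer than that bond at the transition state of the fluoro member, 2.41 Å. At the methylene end, C3-C2 at the transition state of the methyl member, 1.98 Å, is shorter than that bond at the transition state of the fluoro member, 2.09 Å. Within each member, C3-C2 at the transition state of the methyl member, 1.98 Å, is shorter than C8-C5, 2.68 Å, and C3-C2 at the transition state of the fluoro member, 2.09 Å, is shorter than C8-C5, 2.41 Å.

Next, how far the bonds have come. Here by bond order is meant the Wiberg bond order in the IAO basis, at B3LYP-D3(BJ)/def2-SVP. The mean share of their change in bond order that the two forming bonds have made at the transition state of the methyl member, 35%, and that at the transition state of the fluoro member, 36%, are about the same. Within the methyl member, at the transition state of the methyl member, C8-C5 is less advanced than C3-C2. As for how evenly the two new bonds form, the synchronicity at the transition state of the fluoro member, 0.76, is larger than that at the transition state of the methyl member, 0.56. Along the path, the transition state is early in both members.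

At the end of the step, the reaction energy in electronic energy between the separate, relaxed molecules of the two sides at ωB97M-V/def2-TZVP//B3LYP-D3(BJ)/def2-SVP in the gas phase for the methyl member, -43.0 kcal/mol, and that for the fluoro member, -43.8 kcal/mol, are about the same. For the energies on the geometries' own level, the barrier in electronic energy above the separated molecules at B3LYP-D3(BJ)/def2-SVP in the gas phase for the fluoro member, 11.0 kcal/mol, is higher than that for the methyl member, 7.0 kcal/mol.

Does the C8-C5 distance at the transition state go along with the barrier here?

In this pair the lower barrier in electronic energy above the separated molecules at ωB97M-V/def2-TZVP//B3LYP-D3(BJ)/def2-SVP in the gas phase goes with the longer C8-C5 distance at the transition state.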